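`CO[C:3]([O:6][CH2:9][C:1](c1ccccc1)=[CH2:5])=[S:4]>>CO[C:3](=[O:6])[S:4][CH2:5][C:1](c1ccccc1)=[CH2:9]`

`CO[C:3]([O:6][CH2:9][C:1](c1cc(F)cc(F)c1)=[CH2:5])=[S:4]>>CO[C:3](=[O:6])[S:4][CH2:5][C:1](c1cc(F)cc(F)c1)=[CH2:9]`

As drawn, from left to right, either reaction is a [3,3] rearrangement of an O-allylic thiono compound to the S-allylic thiolo compound, drawn as one step.

Common to both reactions is a chain of six labelled atoms: S4, C3, O6, C9, C1 and C5. In each reactant, C3 bears a methoxy group, a double bond to S4 and a single bond to O6. From O6 the chain runs through the methylene carbon C9 to C1, which holds a double bond to the terminal methylene carbon C5. A new bond forms between S4 and C5, the two ends of the chain, and the O6-C9 bond, at its centre, breaks. In the drawing, S4-C3 drops to a single bond and C3-O6 rises to a double bond; likewise, C1-C5 drops to a single bond and C9-C1 rises to a double bond. The methoxy group stays on C3.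

The one group that differs is the aryl group on C1. The phenyl member carries an unsubstituted phenyl ring there, and the 3,5-difluorophenyl member carries a ring with a fluorine atom at each meta position. C1 is one of the six reacting atoms and is bonded to C5 and C9, the carbons at which a bond forms and a bond breaks, while C1 itself keeps its three neighbours. The two fluorine atoms stand further off, outside the chain. Each product is the S-allylic isomer of its reactant, with a carbonyl group at C3 and with C9 as the terminal methylene carbon.

Which barrier is the lower is said only for gaps over 1.0 kcal/mol; for either member a barrier is the height above the reactant at its lowest located minimum; the kind of energy and the medium stay the same throughout: electronic energy, in the gas phase; the geometries come from B3LYP-D3(BJ)/def2-SVP for both levels.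

The barriers at B3LYP/def2-SVP are 26.3 kcal/mol for the phenyl member and 27.4 kcal/mol for the 3,5-difluorophenyl member; between the two lies a gap of 1.1 kcal/mol, the phenyl member being the lower.

At B3LYP-D3(BJ)/def2-SVP, the phenyl member has a barrier of 23.7 kcal/mol and the 3,5-difluorophenyl member one of 24.3 kcal/mol; with 0.6 kcal/mol between the two, the barriers are too close to call.

Between B3LYP/def2-SVP and B3LYP-D3(BJ)/def2-SVP the two barriers move by -2.6 kcal/mol (the phenyl member) and -3.1 kcal/mol (the 3,5-difluorophenyl member); the 3,5-difluorophenyl member's barrier less the phenyl member's makes a gap of +1.1 kcal/mol before the change and of +0.6 kcal/mol after, a move of 0.5 kcal/mol.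

Taking the counted pairs of the class together, 143 pairs of 121 reactions, 2.5 kcal/mol is the median size of a barrier's move and 0.8 kcal/mol that of a gap's; eight of ten gaps move by 1.6 kcal/mol or less; where the gap is called at B3LYP/def2-SVP, in 77 pairs, the order holds at B3LYP-D3(BJ)/def2-SVP in 55, turns in 3 and is too close to call in 19; the count holds this pair too.

When a further pair of the class is taken up, the gap at B3LYP/def2-SVP carries over to B3LYP-D3(BJ)/def2-SVP as it is, within 1.6 kcal/mol in eight cases of ten; a single barrier is another matter: its median move, 2.5 kcal/mol, is at least twice the gap's, 0.8 kcal/mol; these numbers are on the change of level alone, not on how true either level is.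

The gap of this pair moves by 0.5 kcal/mol, which lies within the 1.6 kcal/mol of eight in ten; the pair's order, called at B3LYP/def2-SVP, comes too close to call at B3LYP-D3(BJ)/def2-SVP.

How often such an estimate holds was counted on some computed cases of the class; for further cases it may hold less often.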